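`[CH:3]#[N+:7][NH-:4].CC[C:5](C)=[CH2:2]>>CC[C@:5]1(C)[CH:3]=[N:7][NH:4][CH2:2]1`

`[CH:3]#[N+:7][NH-:4].COC[C:5](C)=[CH2:2]>>COC[C@@:5]1(C)[CH:3]=[N:7][NH:4][CH2:2]1`

Taken from left to right as drawn, the one reaction is a 1,3-dipolar cycloaddition of a nitrile imine to an alkene and so is the other.

The ethyl member carries an ethyl group on C5, and the methoxymethyl member carries a methoxymethyl group there. On the left-hand side of each reaction stand two molecules: the nitrile imine, with a triple bond C3-N7, a positive formal charge on N7 and a negative one on N4; and the alkene, with a double bond C5-C2. The right-hand side holds one molecule, a five-membered ring of C5, C3, N7, N4 and C2. In both reactions, C3-C5 and N4-C2 are new bonds on the right-hand side. C5-C2 drops to a single bond, C3-N7 is drawn there as a double bond, and the formal charges are gone. The changed group stands directly on C5 on each side, an atom whose bonds change. In the methoxymethyl member, one methylene carbon joins the oxygen to C5.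

Lower means further towards the negative; at 1.0 kcal/mol or less apart, two reaction energies are too close to call; the structures of reactants and products were optimised once, in the gas phase, and both media use them; a reaction energy is, for both members, the difference between the separate, relaxed molecules of the two sides, left-hand side subtracted from right-hand side; only the medium changes; the reaction energies stay electronic and at B3LYP-D3(BJ)/def2-SVP.

The ethyl member has a reaction energy of -60.4 kcal/mol in the gas phase, the methoxymethyl member one of -62.6 kcal/mol: the methoxymethyl member is lower in reaction energy by 2.2 kcal/mol.

In a conductor-like polarizable continuum model of acetonitrile the ethyl member shows a reaction energy of -59.2 kcal/mol, the methoxymethyl member one of -60.5 kcal/mol: the methoxymethyl member is lower in reaction energy by 1.3 kcal/mol.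

Run the methoxymethyl member's reaction forwards and the ethyl member's backwards, on paper: the energy of that exchange is the methoxymethyl member's reaction energy less the ethyl member's.

The step from the gas phase to the conductor-like model of acetonitrile changes the reaction energy of the ethyl member by +1.2 kcal/mol and that of the methoxymethyl member by +2.1 kcal/mol; that takes the difference from -2.2 kcal/mol to -1.3 kcal/mol: a change of 0.9 kcal/mol.

Within the class (149 counted pairs from 178 reactions), the median shift of a reaction energy is 1.1 kcal/mol in size, the median change of a difference 0.8 kcal/mol; eight in ten differences change by 1.2 kcal/mol or less; 101 pairs can be ranked in the gas phase, and in the conductor-like model of acetonitrile the ranking is unchanged in 87, reversed in none and lost, as too close, in 14; this pair is part of that count.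

For one more pair from the class, estimate the difference in the conductor-like model of acetonitrile by the one in the gas phase; eight times out of ten the two lie within 1.2 kcal/mol; the ranking is kept in 87 of 101 ranked pairs; single reaction energies are shifted more, but less than twice as much: 1.1 kcal/mol against 0.8 kcal/mol in the median; the accuracy of the continuum model is not what these counts test.

This pair: a change of 0.9 kcal/mol in the difference, within the 1.2 kcal/mol that covers eight pairs in ten; and the methoxymethyl member keeps the lower reaction energy from the gas phase to the conductor-like model of acetonitrile.

How often such an estimate holds was counted on some computed cases of the class; for further cases it may hold less often.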